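The bond to be made in `C[Si](C)(C)/[CH:8]=[CH:1]/[O:9][CH2:4]/[CH:6]=[CH:5]\C>>C[Si](C)(C)[C@@H:8]([C@@H:5](C)[CH:6]=[CH2:4])[CH:1]=[O:9]` is C8-C5, and the bond to be broken is O9-C4. Reactant and product are isomers, so nothing enters or leaves. Read along its backbone, the reactant is a chain of six atoms: C8, C1, O9, C4, C6, C5. C8 carries the trimethylsilyl group and is doubly bonded to C1. C1 is singly bonded to the ether oxygen O9, O9 is singly bonded to the methylene carbon C4, and C4 is singly bonded to C6. C6 is doubly bonded to C5, which carries the methyl group. As drawn, the trimethylsilyl group and O9 stand trans across the double bond at C8, and the methyl group and C4 stand cis across the double bond at C5. The new bond C8-C5 joins the two ends of this chain, and O9-C4, which breaks, is its middle bond. Valences settle the rest: C1-O9 rises to a double bond, C4-C6 rises to a double bond, C8-C1 drops to a single bond, and C6-C5 drops to a single bond. Three electron pairs change places: those of the two double bonds and that of the single bond between O9 and C4. At the saddle point the reacting atoms form a ring of six atoms, in the shape of a chair. In the product, C1 and O9 make up an aldehyde group on C8, and C4 and C6 make up a terminal vinyl group on C5. C8 then bears the trimethylsilyl group, a hydrogen, C1 and C5, while C5 bears the methyl group, a hydrogen, C6 and C8. Both carbons are stereocentres in the product as drawn, and both are alkene carbons in the reactant. No structure was relaxed in a solvent: each number there rests on single points at the gas-phase geometries and is set against the gas phase; energies are electronic, at B3LYP-D3(BJ)/def2-SVP, the barrier counted from the minimum at the reactant end of the path; 0.5 kcal/mol or less counts as about the same. The calculation finds a barrier of 27.0 kcal/mol in the gas phase for this step. The silicon atom stays on C8 and the methyl group stays on C5 across the whole step. Acetonitrile lowers the barrier by 1.2 kcal/mol in the conductor-like model and lowers it by 0.7 kcal/mol in SMD. Toluene lowers the barrier by 0.6 kcal/mol in the conductor-like model and lowers it by 0.2 kcal/mol in SMD: the second counts as about the same as in the gas phase. In the conductor-like model the barrier comes out 0.6 kcal/mol lower in acetonitrile than in toluene. The charges are IAO charges. The labelled atoms are C8, C1, O9, C4, C6 and C5 of the chain as drawn, and at them C8-C5 forms, O9-C4 breaks, C1-O9 rises to a double bond, C4-C6 rises to a double bond, C8-C1 drops to a single bond, and C6-C5 drops to a single bond. At the transition state the labelled atoms bear 0.13 e more charge, signs aside, than at the reactant end of the path. In every 100 steps computed alike whose labelled atoms bear over 0.10 e more charge, signs aside, at the transition state, acetonitrile in the conductor-like model lowers the barrier in 64, raises it in 16 and leaves it about the same in 20: this step belongs to the 64 with the lower barrier; in SMD acetonitrile lowers this step's barrier.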